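`[H]/[N:4]=[CH:6]/[C:1]1(N)N[C:8]1(C)[NH:3]N>>C/[C:8](N/[C:1](N)=[CH:6]\[NH2:4])=[N:3]/N` is the first reaction of the present case, and `[H]/N=[C:13](/N)[C:7](C)(N)[C-:10]=[NH2+:14]>>[H]/N=[C:13](N)\[C:10]([NH2:14])=[C:7](\C)N` is the second.

The reactant of the first reaction carries six named atoms. C1 and C8 are the two carbons of a three-membered ring whose third member is an unlabelled nitrogen bearing one hydrogen. C1 also bears an amino group and the carbon C6. C8 also bears a methyl group and the nitrogen N3. Both ring carbons have four neighbours and no hydrogen. C6 is an imine carbon: it holds one hydrogen and stands in a double bond to N4. N4 is the imine nitrogen, with one unnamed hydrogen of its own. N3 is the inner nitrogen of a hydrazine arm: it is joined to C8, to a terminal amino group and to H3. H3 is the one named hydrogen of the molecule.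

In the second reaction four atoms carry labels. C7 is a saturated carbon with four neighbours: a methyl group, an amino group, C13 and C10. C13 is the carbon of an amidine group, holding an amino group and, in a double bond, a nitrogen with one hydrogen. C10 has two neighbours alone, C7 and N14, and carries a formal negative charge. N14 bears two hydrogens, a formal positive charge and a double bond to C10. The two charges cancel, and the molecule is neutral overall.

Comparing the two ends of the arrow in the first reaction gives the changes one by one. N3-H3 breaks and N4-H3 forms: H3 passes from the hydrazine arm to the imine nitrogen. C1-C8 breaks. The three-membered ring is gone, and the unlabelled nitrogen keeps its bonds to both carbons and now links C1 and C8 in an open chain. C8-N3 rises to a double bond, and the hydrazine arm is a hydrazone at the end. C1-C6 rises to a double bond. N4-C6 drops to a single bond, and N4, with the former H3 on it, is an amino group on C6. One bond forms, two break and three change their order. At the transition state the reacting atoms form a ring of six atoms: H3, N3, C8, C1, C6 and N4, in that sequence around the ring. The product of the first reaction holds no ring. Its methyl group stays on C8, beside the new carbon-nitrogen double bond. Its new carbon-carbon double bond joins C1 and C6 and bears three nitrogens, two on C1 and one on C6.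

The second reaction is drawn with one new bond between carbons. C10-C13 forms and C13-C7 breaks: the amidine carbon C13, with both of its nitrogens, passes from C7 to the neighbouring C10. C10-N14 drops to a single bond, and N14 ends as a neutral amino group. C10-C7 rises to a double bond. One bond forms, one breaks and two change their order. At the transition state C7, C10 and C13 form a ring of three atoms, and C10-N14, a bond that changes, lies outside it. The product carries no formal charge on any atom. C7 now has three neighbours, and its methyl and amino groups stay on it. C10 has three neighbours as well: C7, N14 and C13. Every hydrogen of the second reaction stays on the atom that held it at the start.

Set side by side, the two drawings have several things in common. Each begins as one neutral molecule and ends as one neutral molecule of the same composition. Each holds four carbons, one of them in a methyl group, and nitrogen as its one other heavy element. Each gives up a carbon-carbon single bond at a carbon with four neighbours, and each ends with a new carbon-carbon double bond. The contrasts are equally plain on the page. The first reactant has five nitrogens and a ring; the second has four nitrogens and an open chain. The first reactant has no formal charges; the second has a pair of them on adjacent atoms. The first reaction carries a hydrogen between two nitrogens, and the second carries a carbon between two carbons. Six bonds change in the first reaction and four in the second. The transition states differ too: a ring of six atoms in the first reaction, a ring of three in the second.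

For the pair as drawn, one or more of the bonds that form or break in the first reaction end at a hydrogen atom, in the second reaction none does; both start from one molecule and end as one; the two are paired because their electronic barriers lie within 5.0 kcal/mol, their heavy atoms within three, they share no molecule and are not of one class.

Each barrier is counted from the minimum at the reactant end of the path; all stand at ωB97M-V/def2-TZVP on geometries from B3LYP-D3(BJ)/def2-SVP in the gas phase. Temperature 298.15 K; zero-point and thermal terms from a frequency calculation at B3LYP-D3(BJ)/def2-SVP.

From electronic energy to free energy, the first reaction's barrier in kcal/mol reads 23.4 (electronic energy), 20.5 (zero-point energy added), 20.2 (enthalpy), 21.0 (free energy, harmonic, 1 atm), 20.8 (free energy, low modes after Grimme, 1 M).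

The barrier of the second reaction, kind by kind, in kcal/mol: 23.2 (electronic energy), 21.5 (with zero-point energy), 21.4 (enthalpy), 22.0 (free energy, harmonic, 1 atm), 21.7 (free energy, low modes after Grimme, 1 M).

Each arrow in the two drawings starts from a single molecule. A move of the standard state from 1 atm to 1 M changes neither free-energy barrier: one species goes in and one saddle point comes out in each reaction. What is left of the last step once the standard state is set aside, -0.2 in the first reaction and -0.3 kcal/mol in the second, is the low modes' treatment after Grimme.

In electronic energy and in free energy (low modes after Grimme, 1 M) alike the two barriers lie within 1.0 kcal/mol of each other. Step by step, the first reaction's barrier less the second's changes by -1.2 with zero-point energy, by -0.2 on the way to enthalpy, by +0.2 on the way to free energy and by +0.1 kcal/mol in the last step: together -1.1 kcal/mol, from +0.2 kcal/mol in electronic energy to -0.9 kcal/mol in free energy (low modes after Grimme, 1 M); a plus raises the first reaction's barrier against the second's. Of the four steps zero-point energy moves the gap most; that step leads in 74 of every 100 pairs of this kind (a hydrogen at the changing bonds in one reaction alone; both from one molecule to one) drawn as this one is, computed alike, in which one step leads at all. Adding zero-point energy moves the first reaction's barrier by -2.9 and the second reaction's by -1.7 kcal/mol: the first reaction's step is the lower by 1.2 kcal/mol.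

N3-H3, the bond that breaks on the side arm, joins H3 to the nitrogen that stands directly on the ring carbon C8. Reaction by reaction, the first reaction has eleven modes above 2,500 cm-1 in the reactant and ten at the saddle point; the second has ten and ten; in both the first count equals the number of bonds to hydrogen atoms; N3-H3, the one bond to hydrogen that breaks in the first reaction, stands beside one such mode that is missing at its saddle point; the second reaction has no bond to hydrogen that breaks and keeps every such mode. With the bonds to hydrogen on one side and everything else on the other, the first reaction's zero-point step has -5.0 from the modes above 2,500 cm-1 and +2.1 kcal/mol from all other modes together, the second's +0.4 and -2.1 kcal/mol: the part of the modes above 2,500 cm-1 is the lower in the first reaction, by 5.4 kcal/mol. Our pair, a hydrogen passing between two nitrogens beside a carbon passing between two carbons, enters a count of its own kind: the zero-point step is the lower where a hydrogen is among the atoms whose bonds form or break, as in 79 of 100 pairs of this kind; here every pair of the kind is counted, whichever step leads, and only the two zero-point steps are compared.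

Stretches of bonds to hydrogen make up the modes above 2,500 cm-1; the first reaction's saddle point has one such stretch fewer than the reactant, that of the bond to hydrogen that breaks, and that stretch's zero-point energy comes off the barrier; of the 5.4 kcal/mol that the modes above 2,500 cm-1 put between the two zero-point steps, all other modes together take back 4.2 kcal/mol.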